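`C=[C:8]1[CH-:6][C@@H:9](N)[N@@+:4]1(C)O`

At the saddle point the reacting atoms N4, C8, C6 and C9 form a ring of four atoms, and every bond that changes lies in it. What do the drawn structures say about the step? The reactant `C=[C:8]1[CH-:6][C@@H:9](N)[N@@+:4]1(C)O` carries a formal positive charge on N4 and a formal negative charge on C6; N4 also bears a methyl group and a hydroxyl group, and C9 bears an amino group. The product `C=[C:8](/[CH:6]=[CH:9]\N)[N:4](C)O` is an open chain with no formal charges. N4-C9 breaks, and C6-C9 rises to a double bond. C8 stays bonded to N4 and keeps its methylene group.

What has to be fixed before any energy can be quoted? The convention comes before the numbers: barriers are counted from the minimum at the reactant end of the path; unless something else is named they are given in electronic energy, in the gas phase, at B3LYP-D3(BJ)/def2-SVP. The saddle point and the minima on both sides of it were optimised at that level, and the three further levels enter as single points on those geometries.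

How much does the barrier of this ring opening move when the level is changed? Which way does each change go? The levels are taken in turn, starting with the one whose name stands closest to the geometry's own.

For that neighbour, set against B3LYP-D3(BJ)/def2-SVP, B3LYP/def2-SVP//B3LYP-D3(BJ)/def2-SVP moves the barrier, counted from the minimum at the reactant end of the path, by 0.1 kcal/mol, which counts as about the same, both in electronic energy in the gas phase.

What happens on going to the next level, where both parts of the name change? Here, set against B3LYP-D3(BJ)/def2-SVP, M06-2X/def2-TZVP//B3LYP-D3(BJ)/def2-SVP raises the barrier, counted from the minimum at the reactant end of the path, by 3.5 kcal/mol, both in electronic energy in the gas phase.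

And the last of the three? In this case, set against B3LYP-D3(BJ)/def2-SVP, ωB97M-V/def2-TZVP//B3LYP-D3(BJ)/def2-SVP raises the barrier, counted from the minimum at the reactant end of the path, by 2.6 kcal/mol, both in electronic energy in the gas phase.

A shift tells how a number moves, and a sceptic still asks for the numbers themselves. How high, then, is the barrier for the cleavage of N4-C9 at each level, in the same order? Level by level, on the geometries optimised at B3LYP-D3(BJ)/def2-SVP, the saddle point's and those of the minima on both sides, the barrier in electronic energy above the minimum at the reactant end of the path in the gas phase comes to 4.4 kcal/mol at B3LYP-D3(BJ)/def2-SVP, 4.3 kcal/mol at B3LYP/def2-SVP, 7.9 kcal/mol at M06-2X/def2-TZVP and 7.0 kcal/mol at ωB97M-V/def2-TZVP.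

One question is left, and it concerns the other end of the path. What separates the charged ring from the open chain in energy? The geometry's own level yields a -48.7 kcal/mol reaction energy in electronic energy between the minima at the two ends of the path at B3LYP-D3(BJ)/def2-SVP in the gas phase. Next comes a -49.2 kcal/mol reaction energy in electronic energy between the minima at the two ends of the path at B3LYP/def2-SVP//B3LYP-D3(BJ)/def2-SVP in the gas phase. The third level returns a -48.2 kcal/mol reaction energy in electronic energy between the minima at the two ends of the path at M06-2X/def2-TZVP//B3LYP-D3(BJ)/def2-SVP in the gas phase. The series closes with a -46.8 kcal/mol reaction energy in electronic energy between the minima at the two ends of the path at ωB97M-V/def2-TZVP//B3LYP-D3(BJ)/def2-SVP in the gas phase.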